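The reaction as drawn, `COc1cccc[c:2]1[O:8]/[C:9](C)=[N:5]/C>>COc1cccc[c:2]1[N:5](C)[C:9](C)=[O:8]`, puts a methoxy group on the ring carbon next to C2 and a methyl group on each of C9 and N5. As drawn, from left to right, this step is a Chapman rearrangement. The reactant is an aryl imidate: C2, a carbon of the benzene ring, bears O8, O8 is joined by a single bond to C9, and C9 is joined by a double bond to N5. The product is an amide isomeric with it, in which N5 carries the aryl ring, its methyl group and the acetyl carbon C9. C2 passes from O8 to N5: C2-N5 forms and C2-O8 breaks. O8-C9 rises to a double bond and C9-N5 drops to a single bond. O8 becomes the carbonyl oxygen of the amide, bonded to C9 alone. Neither molecule carries a formal charge. The zero of every barrier is the reactant at its lowest located minimum; the structures are the gas-phase ones throughout, and a solvent model is laid on them in single-point calculations; all barriers rest on electronic energies from B3LYP-D3(BJ)/def2-SVP. The barrier of this step is 41.6 kcal/mol in the gas phase, 40.8 kcal/mol in a conductor-like polarizable continuum model of toluene; that makes a shift of -0.8 kcal/mol. Among the steps counted for the class, 151 in all, the shift of the barrier has -1.1 kcal/mol as its median and -1.9 kcal/mol to -0.6 kcal/mol as the span of eight in ten; this step is one of the counted; it lies within that span. With a further step of the class in view, take 1.1 kcal/mol off its barrier in the gas phase to estimate the one in the conductor-like model of toluene; the margin that goes with the estimate is 0.8 kcal/mol (so far does the span reach from its median); the margin tells how well the one medium's barrier can stand in for the other's, nothing on the continuum model's accuracy; the margin of this class is larger than half of its median shift (0.8 kcal/mol against 1.1 kcal/mol): in eight of ten counted steps the barrier shifts the same way, by -1.9 kcal/mol at one end and -0.6 kcal/mol at the other. Taking this step as the case, 41.6 kcal/mol less 1.1 kcal/mol is 40.5 kcal/mol; the barrier computed in the conductor-like model of toluene is 40.8 kcal/mol; the two lie 0.3 kcal/mol apart, inside the margin; had nothing been taken off, 0.8 kcal/mol would lie between the two.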